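How far along its path does the saddle point of this step lie, and where does the step stand among the others of its class?

At the reactant end of the path, before any bond has started to change, the reaction as drawn is `CC(C)(C)C(=O)[C@H]1C[C@H:2]2[N:4]=[N:8][C@@H:3]1[CH:7]=[N:6]2>>CC(C)(C)C(=O)[C@H]1C[CH:2]=[N:6][CH:7]=[CH:3]1.[N:8]#[N:4]`. The step drawn here, read from left to right, is a retro-Diels-Alder loss of dinitrogen from the bicyclic adduct of an azine and an alkene.

The reactant is a neutral bicyclic molecule with C2 and C3 as its bridgeheads, and three bridges of two atoms each span them. One bridge is made of N4 and N8, joined by a double bond, with N4 on C2 and N8 on C3. Another is made of N6 and C7, also joined by a double bond, with N6 on C2 and C7 on C3. The third bridge consists of two carbons that carry no label: a methylene group on C2, and on C3 a ring carbon that bears one hydrogen and a ketone group. The carbonyl carbon of that ketone carries a tert-butyl group. Any two bridges form a six-membered ring with the two bridgeheads, and the labelled atoms C2, N4, N8, C3, C7 and N6 make up one such ring.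

At the labelled atoms themselves, C2, C3 and C7 each bear one hydrogen, while N4, N8 and N6 bear none. The ketone group therefore stands one carbon away from C3, and the methylene group stands directly on C2.

Two bonds break in this step: C3-N8 and N4-C2. No bond forms between atoms that were apart in the reactant. The nitrogen pair leaves as `[N:8]#[N:4]`, so N8-N4, drawn double in the reactant, is drawn triple in the product. In the remaining ring, C3-C7 rises to a double bond, C2-N6 rises to a double bond, and N6-C7 drops to a single bond.

The organic product is `CC(C)(C)C(=O)[C@@H]1[CH:3]=[CH:7][N:6]=[CH:2]C1`, a single six-membered ring of C2, N6, C7, C3 and the two unlabelled carbons. The methylene group still stands on C2, and the ring carbon with the ketone group still stands on C3. The carbonyl group and the tert-butyl group change no drawn bond.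

At B3LYP-D3(BJ)/def2-SVP in the gas phase: electronic energies, counted from the minimum at the reactant end of the path; a bond's progress is the share made of its change in Wiberg bond order between the path's two ends. The step has a barrier of 7.7 kcal/mol and a reaction energy of -33.7 kcal/mol. The saddle point in numbers: C3-N8 1.87 Å (bond order 0.55) and N4-C2 1.78 Å (bond order 0.60). There the two breaking bonds have come 38% of their way on the mean; in its class, 376 steps computed alike, the median is 39% and eight of ten lie between 36% and 42%: this step lies inside that span. Of these steps the half with a reaction energy of -35.3 kcal/mol or under has its saddle points at a median of 38%, the other half at 39%: within a point of each other: in this class the two halves do not part; this step is of the less downhill half. Its class beside two others computed alike, in the order of their median reaction energies; each gives that median and the median of how far the bonds have come at the saddle points: this step's own class, 376 steps: -35.3 kcal/mol, 39%; 37 steps of the kind a [2+2] cycloaddition of two ketenes to a cyclobutane-1,3-dione: -27.5 kcal/mol, 39%; 78 steps of the kind a [2,3]-sigmatropic rearrangement of a propargylic sulfenate to an allenyl sulfoxide: +4.1 kcal/mol, 50%. Within 3 points of the median of this step's class: there lie eight of ten or more of its steps, and so much a next step of the class has to allow for. At the more reliable ωB97M-V/def2-TZVP the median reaction energy for the [2,3]-sigmatropic rearrangement of a propargylic sulfenate to an allenyl sulfoxide would be about -4 kcal/mol in place of +4.1 kcal/mol, so over half of the steps counted for it are downhill, not uphill.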